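Eyes on the board, please, and read this step from left to right: `CC(=O)[N-:1]/[N+:4](C)=[N:9]/C.C/[CH:2]=[CH:7]/CC#N>>CC(=O)[N:1]1[N:4](C)[N:9](C)[C@H:7](CC#N)[C@H:2]1C`. What did a forecaster think on first seeing these structures? The forecaster thought that the acetyl group on N1 would pull the negative charge away onto its carbonyl oxygen.

Before we follow that thought, let us name what you are looking at. As drawn, from left to right, this step is a 1,3-dipolar cycloaddition of an azimine to an alkene. Partner A is `C/[N:9]=[N+:4](\C)[N-:1]C(C)=O`, which bears N1, N4 and N9, and partner B is `C/[CH:2]=[CH:7]/CC#N`, which bears C2 and C7. Now read the drawing with me. N1 carries the acetyl group and the formal negative charge. N4 carries a methyl group and the formal positive charge, and N9 carries a methyl group of its own. On the alkene, C2 bears a methyl group and C7 bears a cyanomethyl group. Two bonds form, N9-C7 and N1-C2. The product is drawn with a five-membered ring.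

So what should happen at each end? The forecaster reasoned that a damped N1 would bond less strongly than N9. It expected N9-C7 to be the shorter forming bond at the transition state, with N1-C2 trailing behind it. And what of the alkene? The forecaster judged it to be unactivated, since the cyanomethyl group should withdraw only weakly through its saturated carbon. It reasoned that neither alkene carbon would be strongly polarised. The forecaster expected a central transition state, with bond formation and charge reorganisation proceeding together. How high should the barrier be? The forecaster expected it to stand above the barriers of activated partners, since the alkene lacks a strong activating group and the dipole should be damped by its acyl group. It reasoned that the entropic cost of bringing two molecules together would add to the climb.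

Keep all of that in mind, and now open the calculation. What does the saddle point look like? You can recognise it by a single imaginary frequency of 358i cm-1. Take N9-C7: the optimised structure has N9-C7 measuring 2.11 Å at the transition state. The forecast of 2.08 Å for N9-C7 came out 0.03 Å too short, which counts as a hit. At the other end of the dipole you find N1-C2 measuring 2.05 Å. The forecast of 2.30 Å for N1-C2 came out 0.25 Å too long. Set side by side, N9-C7 at the transition state, 2.11 Å, is longer than N1-C2, 2.05 Å. So the forecast that N9-C7 would be the shorter forming bond does not hold. For scale, the finished ring has N9-C7 measuring 1.45 Å at the product end of the path and N1-C2 measuring 1.47 Å.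

Now the bonding itself: the bond orders are of Wiberg's kind, in the IAO basis, at B3LYP-D3(BJ)/def2-SVP. How far have the two new bonds come? The saddle point carries an N9-C7 bond order of 0.41 at the transition state and an N1-C2 bond order of 0.42. Inside the partners, you read an N9-N4 bond order of 1.32 and a C7-C2 bond order of 1.40. N9-C7 has covered 41% of the way to its product bond order, and N1-C2 has covered 43% of the way to its product bond order. The two forming bonds have made 42% of their change in bond order on average. The blind forecast that the transition state would be central holds: the saddle point is central. What about the shape of the whole path? The path runs in one stage, and along the path N1-C2 and N9-C7 change together.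

Next, look at the frontier orbitals. Partner A has the HOMO of partner A at -6.4 eV at B3LYP-D3(BJ)/def2-SVP and the LUMO of partner A at -2.1 eV at B3LYP-D3(BJ)/def2-SVP. Partner B has the HOMO of partner B at -7.2 eV at B3LYP-D3(BJ)/def2-SVP and the LUMO of partner B at 0.1 eV at B3LYP-D3(BJ)/def2-SVP. Pair them up across the two molecules, and the gap from the HOMO of partner A to the LUMO of partner B at B3LYP-D3(BJ)/def2-SVP, 6.5 eV, is larger than the gap from the HOMO of partner B to the LUMO of partner A at B3LYP-D3(BJ)/def2-SVP, 5.2 eV.

Now for the energies. Barriers are counted from the separated molecules; unless something else is named they are given in free energy (low modes after Grimme, 1 atm), in the gas phase, at ωB97M-V/def2-TZVP//B3LYP-D3(BJ)/def2-SVP. What does it cost to bring both partners into their saddle-point geometries? Here the electronic distortion energy of partner B at B3LYP-D3(BJ)/def2-SVP in the gas phase, 14.3 kcal/mol, is larger than that of partner A, 9.9 kcal/mol. Against that cost stands an electronic interaction energy of -17.5 kcal/mol between the two distorted partners at the transition state at B3LYP-D3(BJ)/def2-SVP in the gas phase. The 9.9 kcal/mol of electronic energy to distort partner A, the 14.3 kcal/mol of electronic energy to distort partner B and the electronic interaction energy of -17.5 kcal/mol between them add up to the barrier of 6.7 kcal/mol in electronic energy above the separated molecules at B3LYP-D3(BJ)/def2-SVP in the gas phase. Across the whole step, the calculation gives a -29.8 kcal/mol reaction energy in free energy (low modes after Grimme, 1 atm) between the separate, relaxed molecules of the two sides at ωB97M-V/def2-TZVP//B3LYP-D3(BJ)/def2-SVP in the gas phase. So how high is the climb in the end? The step has a barrier in free energy (low modes after Grimme, 1 atm) above the separated molecules at ωB97M-V/def2-TZVP//B3LYP-D3(BJ)/def2-SVP in the gas phase that comes to 31.0 kcal/mol. The blind forecast of 26.0 kcal/mol for the barrier in free energy (low modes after Grimme, 1 atm) above the separated molecules at ωB97M-V/def2-TZVP//B3LYP-D3(BJ)/def2-SVP in the gas phase came out 5.0 kcal/mol too low. This step's numbers are for its exo transition state.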